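`Cc1cc([CH:7]=[O:6])c(C)c(-c2ccccc2)c1-c1ccccc1.[MnH:1]<-1<-2(<-[NH:4](CC[P:5]1(C(C)C)C(C)C)CC[P:3]2(C(C)C)C(C)C)(<-[C-]#[O+])<-[C-]#[O+]`

I start with what stays in place: the pincer on Mn1, both carbon monoxide ligands, and the aldehyde's ring with its two methyl groups and two phenyl groups. The step reads: `Cc1cc([CH:7]=[O:6])c(C)c(-c2ccccc2)c1-c1ccccc1.[MnH:1]<-1<-2(<-[NH:4](CC[P:5]1(C(C)C)C(C)C)CC[P:3]2(C(C)C)C(C)C)(<-[C-]#[O+])<-[C-]#[O+]>>Cc1cc([CH2:7][O-:6])c(C)c(-c2ccccc2)c1-c1ccccc1.[Mn+:1]<-1<-2(<-[P:3](C(C)C)(CC[NH:4]2CC[P:5]1(C(C)C)C(C)C)C(C)C)(<-[C-]#[O+])<-[C-]#[O+]`. What happens here is the shift of a hydride from a pincer complex of manganese to a carbonyl group, as far as the ion pair. At the start Mn1 bears two carbon monoxide ligands and an amine pincer with two diisopropylphosphino arms. H1 sits on Mn1 too, and H4 sits on N4. Both energies and geometries stem from OrbMol v2 (a neural network potential). As the drawing has it, C7-H1 forms while Mn1-H1 breaks. The two drawn molecules make up one complex at the start.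

The forecaster was given the drawing, the kind of step, the method and a note on the starting form, and no number. The forecaster judged H1 quite hydridic and ready to leave, on a metal enriched by the amine and the two phosphine arms and set among strongly accepting carbon monoxide ligands. It reasoned that the aldehyde was only a modest acceptor, with electron-donating methyl groups on its ring and an ortho methyl group that twisted the carbonyl and crowded C7. It expected the isopropyl groups on P3 and P5 to limit the approach, while the outer-sphere path stayed open. It gave the decisive help to H4, which it expected to bond to O6, stabilise the developing alkoxide and hold the ion pair together. The forecaster reasoned that charge separation made the step uphill, and that the attraction between the charges and the hydrogen bond kept the cost moderate. It judged that an uphill step called for a rather late saddle point, with H1 well on its way from Mn1 to C7 and the new bond still unfinished.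

Now I turn to the results. The complex was taken as a singlet at all three points. OrbMol v2 approximates ωB97M-V/def2-TZVPD, and a small network trained at that level on similar steps corrected its electronic energies. Zero-point energy is missing from the electronic energies, while a hydrogen moves in this step. The scale is gas-phase electronic energy, from the first minimum. I find a climb of 6.2 kcal/mol to the saddle point. One conformer and arrangement of the partners was followed, and a lower one is not ruled out. The guess of 14.0 kcal/mol for the barrier came out 7.8 kcal/mol too high. I also note 3.5 kcal/mol for the reverse step. The end lies 2.7 kcal/mol above the start. For end minus start the forecast stood at 9.0 kcal/mol, 6.3 kcal/mol too high. The step ends at an ion pair, in which O6 is held by H4 on N4. It is not drawn, but at the end H1 is still held by Mn1 as well. No bond lengths are given for the start and the end, as too few were checked.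

Now I follow H1. C7-H1 comes to 1.64 Å in the transition structure. The guess for C7-H1 in the transition structure, 1.58 Å, ended up 0.06 Å too short. Mn1-H1 is 1.71 Å at the transition state. For Mn1-H1 at the saddle the guess stood at 1.78 Å, 0.07 Å too long. The angle Mn1-H1-C7 is 147° in the transition state. Then I turn to the partners around it. O6···H4 comes to 1.80 Å at the saddle point. N4-H4 reads 1.03 Å in the transition structure. At the transition state O6-C7 is 1.25 Å. Last comes the pincer. Mn1-N4 is 2.14 Å in the transition structure. At the transition state Mn1-P3 reads 2.29 Å, and at the transition state Mn1-P5 is 2.29 Å.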